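Start at the reactant end of the path, before any bond has started to change. Here is the whole step, from reactant to product: `CO[C:9]1=[CH:7][C:8](=O)[C@@H:1]1Cl>>CO/[C:9]([CH:7]=[C:8]=O)=[CH:1]/Cl`. The step drawn here, read from left to right, is an electrocyclic ring opening of a cyclobutenone to a vinylketene.

So what do you have on the left? The reactant is `CO[C:9]1=[CH:7][C:8](=O)[C@@H:1]1Cl`, and its core is a ring of four carbon atoms. Walk round that ring with the labels. C9 is joined to C7 by a double bond, C7 to C8 by a single bond, C8 to C1 by a single bond, and C1 to C9 by a single bond, which closes the ring.

And what sits on those atoms? C9 carries a methoxy group, attached through its oxygen. C7 carries one hydrogen. C8 is the carbonyl carbon, with its oxygen doubly bonded. C1 carries one hydrogen and one chlorine atom. So C1 stands between the carbonyl carbon C8 and the methoxy-bearing carbon C9, and the chlorine sits directly on C1.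

Now look to the right. The product is `CO/[C:9]([CH:7]=[C:8]=O)=[CH:1]/Cl`, an open chain of the same four carbon atoms, running C8, C7, C9, C1. No atom has left and none has joined, so the two structures are isomers.

Which bonds have to change to get from one to the other? C8-C1 breaks, and with it the ring is gone. That is the one bond lost, and no new bond forms between atoms that were apart. The other three changes are changes of order. C8-C7 rises to a double bond. C9-C1 rises to a double bond. C7-C9 drops to a single bond.

What does that leave at each atom? C8 now has two double bonds, one to its oxygen and one to C7, and that is the ketene unit. C7 still has its hydrogen. C9 still has its methoxy group. C1 still has its hydrogen and its chlorine, and it now stands at the end of the chain.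

Where, between these two structures, does the saddle point stand?

Energies are electronic, at B3LYP-D3(BJ)/def2-SVP in the gas phase, counted from the minimum at the reactant end of the path; how far a bond has come means the share made of its change in Wiberg bond order between the path's two ends. 29.8 kcal/mol up to the saddle point, +4.3 kcal/mol from end to end of the path. At the saddle point C8-C1 measures 2.20 Å (bond order 0.36). The 632 steps of its class, computed alike, have a median of 59% for how far the breaking bond has come at the saddle point, and eight of ten lie between 56% and 63%; here it is 63%: this step lies at the upper edge of that span, within a point of its end. Halved at the median of their reaction energies, -1.5 kcal/mol, these steps show a median of 58% at the saddle points of the half with the lower reaction energies and of 60% in the other half: in this class the bonds have come less far at the saddle points of the steps with the lower reaction energies; this step is of the half with the higher reaction energies. Its class beside two others computed alike, in the order of their median reaction energies; each gives that median and the median of how far the bonds have come at the saddle points: 222 steps of the kind a diimide reduction of an alkene: -71.4 kcal/mol, 21%; 614 steps of the kind a hetero-Diels-Alder reaction of a diene with a heterodienophile: -15.4 kcal/mol, 43%; this step's own class, 632 steps: -1.5 kcal/mol, 59%. Within 4 points of the median of this step's class: there lie eight of ten or more of its steps, and so much a next step of the class has to allow for; less far the lower that next step's reaction energy.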